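In `CC[C:1]#[N+:5][CH2-:2].C[C@@H](Br)[CH:3]=[O:8]>>CC[C:1]1=[N:5][CH2:2][O:8][C@H:3]1[C@@H](C)Br`, an ethyl group sits on C1 of the ylide `[CH2-:2][N+:5]#[C:1]CC`; C2, at the other end of that molecule, is a methylene carbon bearing the formal negative charge, and N5, between them, bears the formal positive charge. The partner `C[C@@H](Br)[CH:3]=[O:8]` is an aldehyde: C3 carries one hydrogen, is double-bonded to O8 and is attached to a neighbouring carbon that bears a bromine atom, a methyl group and a hydrogen. The step drawn here, read from left to right, is a 1,3-dipolar cycloaddition of a nitrile ylide to a carbonyl group.

The product side holds one molecule, `CC[C:1]1=[N:5][CH2:2][O:8][C@H:3]1[C@@H](C)Br`, whose ring has five members: three carbons, one nitrogen and one oxygen. C1-C3 forms, joining the ethyl-bearing carbon to the aldehyde carbon. C2-O8 forms, joining the methylene carbon to the aldehyde oxygen. C3-O8 drops to a single bond, and O8 is now bonded to both C2 and C3. The triple bond at C1 is drawn as a double bond to N5 in the product, and N5 is singly bonded to C2. Neither N5 nor C2 carries a formal charge on this side. C3 is a stereocentre in the product, with bonds to hydrogen, O8, C1 and the bromine-bearing carbon.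

Reaction energies are differences between the separate, relaxed molecules of the two sides; the comparison is of electronic energies in the gas phase; one set of geometries, optimised at B3LYP-D3(BJ)/def2-SVP, serves both levels. This step's reaction energy reads -51.3 kcal/mol at B3LYP/def2-SVP and -59.1 kcal/mol at B3LYP-D3(BJ)/def2-SVP; that is a shift of -7.8 kcal/mol. For this class (51 counted steps), the shift has its median at -7.0 kcal/mol; -8.4 kcal/mol to -4.8 kcal/mol holds eight of ten; this step is among those counted and lies inside that span. Given a further step of the class, take 7.0 kcal/mol off the value at B3LYP/def2-SVP, and the result estimates that step's reaction energy at B3LYP-D3(BJ)/def2-SVP, with a margin of 2.2 kcal/mol, that span's farthest reach from its median; it is the shift's spread that the margin measures: how near either level comes to the true value is another matter. On this step: -51.3 kcal/mol less 7.0 kcal/mol gives -58.3 kcal/mol; the value computed at B3LYP-D3(BJ)/def2-SVP is -59.1 kcal/mol, 0.8 kcal/mol away, inside the margin.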